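`CC/[N:6]=[N+:8](/C)[O-:3].CC(=O)[C:1]#[CH:9]`

Two bonds have to be made in this step: N6-C9 and O3-C1. As drawn, none has to break outright. N6-N8 is the double bond of `CC/[N:6]=[N+:8](/C)[O-:3]` and drops to a single bond in `CC[N:6]1[CH:9]=[C:1](C(C)=O)[O:3][N:8]1C`. C9-C1, the triple bond of `[CH:9]#[C:1]C(C)=O`, ends up as a double bond in the product. O3, bonded to N8 in the one molecule, ends up on C1, the carbon that bears the acetyl group. N6, which carries the ethyl group, ends up on C9, the carbon that bears the hydrogen. The ring of the product holds five atoms: N6, N8, O3, C1 and C9.

What has the calculation to supply? A saddle point lies between the two sides, with the reacting atoms in a ring of five atoms. This structure and the minima on both sides were optimised at B3LYP-D3(BJ)/def2-SVP, and every other level here is a single point on those geometries. How high is the barrier at the level of the geometries? What do the other levels make of the same structures, and how far apart do the numbers stand?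

Barriers are counted from the separated molecules; unless something else is named they are given in electronic energy, in the gas phase, at B3LYP-D3(BJ)/def2-SVP. The optimised structures themselves come with a 16.7 kcal/mol barrier in electronic energy above the separated molecules at B3LYP-D3(BJ)/def2-SVP in the gas phase. The first single-point level brings a 19.1 kcal/mol barrier in electronic energy above the separated molecules at M06-2X/6-31G(d)//B3LYP-D3(BJ)/def2-SVP in the gas phase. The single point with the other basis set brings a 23.7 kcal/mol barrier in electronic energy above the separated molecules at M06-2X/def2-TZVP//B3LYP-D3(BJ)/def2-SVP in the gas phase.

And the energy of the whole step, product against reactants? The level of the geometries has a -39.6 kcal/mol reaction energy in electronic energy between the separate, relaxed molecules of the two sides at B3LYP-D3(BJ)/def2-SVP in the gas phase. The first single-point level has a -44.3 kcal/mol reaction energy in electronic energy between the separate, relaxed molecules of the two sides at M06-2X/6-31G(d)//B3LYP-D3(BJ)/def2-SVP in the gas phase. The second has a -37.0 kcal/mol reaction energy in electronic energy between the separate, relaxed molecules of the two sides at M06-2X/def2-TZVP//B3LYP-D3(BJ)/def2-SVP in the gas phase.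

What remains is the size of each shift in the barrier, taken in the same order. Set against B3LYP-D3(BJ)/def2-SVP, M06-2X/6-31G(d)//B3LYP-D3(BJ)/def2-SVP raises the barrier, counted from the separated molecules, by 2.4 kcal/mol, both in electronic energy in the gas phase. For the second single-point level, set against B3LYP-D3(BJ)/def2-SVP, M06-2X/def2-TZVP//B3LYP-D3(BJ)/def2-SVP raises the barrier, counted from the separated molecules, by 7.1 kcal/mol, both in electronic energy in the gas phase.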